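`O=[S:10]1(=O)[CH2:5][CH:1]=[CH:7][C:4](F)=[CH:9][CH2:2]1`

The reactant is a seven-membered ring. Sulfur S10 carries two oxygens, and its two ring neighbours are the methylene groups C5 and C2. C5 is joined to C1, which is double-bonded to C7. C2 is joined to C9, which is double-bonded to C4, and C4 bears the fluorine.

The step as drawn, with labels on the reacting atoms, is `O=[S:10]1(=O)[CH2:5][CH:1]=[CH:7][C:4](F)=[CH:9][CH2:2]1>>O=[S:10]=O.F/[C:4](=[CH:7]/[CH:1]=[CH2:5])[CH:9]=[CH2:2]`.

As drawn, from left to right, this step is a cheletropic loss of sulfur dioxide from a 2,7-dihydrothiepine 1,1-dioxide to a hexa-1,3,5-triene whose middle double bond is cis along the chain.

C5-S10 and C2-S10 break, and sulfur leaves with its two oxygens. In the drawing, C5-C1, C7-C4 and C9-C2 rise to double bonds, and C1-C7 and C4-C9 drop to single bonds.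

From the structures one would expect one smooth stage through a single transition state, with no intermediate. The forecaster reasoned that the growing triene conjugation and the stability of free sulfur dioxide would offset the stretching of the two carbon-sulfur bonds. It expected a barrier well below those of ordinary bond homolysis. The forecaster thought that density developing on C2 would spread through C9 onto C4, where the fluorine could stabilise it. The forecaster expected C2-S10 to change before C5-S10, with the two still coupled in one motion. An overall energy change near neutral should place the transition state centrally, roughly midway.

The path comes next. Barriers are counted from the minimum at the reactant end of the path; unless something else is named they are given in electronic energy, in the gas phase, at B3LYP-D3(BJ)/def2-SVP. The bond orders are of Wiberg's kind, in the IAO basis. For S10 and its neighbours C5 and C2, the calculation finds that 2% into the stretch of the path in which the bonds change, the electronic energy at B3LYP-D3(BJ)/def2-SVP in the gas phase stands at 4.5 kcal/mol above the minimum at the reactant end of the path; C5-S10 is 1.86 Å long (bond order 0.70), C2-S10 is 1.95 Å long (0.65).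

In how many stages does the path run?

The blind forecast that the path would run in one stage holds: the path runs in one stage.

Where does the transition state lie?

The transition state lies at 51% of the stretch of the path in which the bonds change. As for its position in terms of bond change, the blind forecast that the transition state would be central does not hold: the two breaking bonds have made 64% of their change in bond order at the transition state, on average: by that measure (under 40% early, over 60% late) it is late; where it lies on the way, in per cent of the stretch, is another measure.

How high is that saddle?

The calculation offers a barrier in electronic energy above the minimum at the reactant end of the path at ωB97M-V/def2-TZVP//B3LYP-D3(BJ)/def2-SVP in the gas phase that comes to 36.4 kcal/mol. The path itself has a barrier in electronic energy above the minimum at the reactant end of the path at B3LYP-D3(BJ)/def2-SVP in the gas phase that comes to 19.5 kcal/mol. The blind forecast of 27.0 kcal/mol for the barrier in electronic energy above the minimum at the reactant end of the path at B3LYP-D3(BJ)/def2-SVP in the gas phase was 7.5 kcal/mol too high.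

Concerning the sequence of C5-S10 and C2-S10, the blind forecast that C2-S10 would change before C5-S10 along the path has the numbers leaning in its favour: the lengths and bond orders put C2-S10 ahead, though not by enough on every measure for a firm call.

The next look goes to C5-S10 and C2-S10: 98% into the stretch of the path in which the bonds change, the electronic energy at B3LYP-D3(BJ)/def2-SVP in the gas phase stands at 14.5 kcal/mol above the minimum at the reactant end of the path; C5-S10 is 2.69 Å long (bond order 0.09), C2-S10 is 2.90 Å long (0.04).

At 98% of that stretch the path is not yet at its end: the energy there lies 3.5 kcal/mol above the minimum at the product end of the path. The step has a reaction energy in electronic energy between the minima at the two ends of the path at B3LYP-D3(BJ)/def2-SVP in the gas phase that comes to 11.0 kcal/mol. At this level, the step is more uphill than the near-neutral energy change that the forecaster expected. This step's reaction energy is better taken from ωB97M-V/def2-TZVP, which on the same geometries gives +22.5 kcal/mol.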